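What barrier does this step have, and how much room should I leave on a next step of its kind?

Let us take it slowly, and begin with what sits on the reacting atoms in the reaction as drawn: `[BH3-:8][NH3+:9].C/[CH:7]=[N:4]/c1ccc(OC(F)(F)F)cc1>>[BH2:8][NH2:9].C[CH2:7][NH:4]c1ccc(OC(F)(F)F)cc1`. The step drawn here, read from left to right, is a transfer of two hydrogens from an amine borane to an imine. On the left stands `[BH3-:8][NH3+:9]`, in which B8 and N9 are joined by a single bond. B8 carries three hydrogens and a formal negative charge, and N9 carries three hydrogens and a formal positive charge. Two of these six hydrogens take part: H8 on B8 and H9 on N9. The other partner is `C/[CH:7]=[N:4]/c1ccc(OC(F)(F)F)cc1`. Its C7 is double-bonded to N4 and bears a methyl group and one hydrogen. N4 carries no hydrogen, and its remaining substituent is a benzene ring. That ring has six carbon atoms. A trifluoromethoxy group stands on the ring para to N4.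

Now take the two hydrogens one at a time. H9 leaves N9: the H9-N9 bond breaks and the H9-N4 bond forms. H8 leaves B8: the B8-H8 bond breaks and the H8-C7 bond forms. Two bonds to hydrogen form and two break in the same step, and C7-N4 drops to a single bond. The methyl group, the ring and the trifluoromethoxy group keep all their bonds. On the right stands `C[CH2:7][NH:4]c1ccc(OC(F)(F)F)cc1`, where C7 now bears two hydrogens and N4 bears one, and `[BH2:8][NH2:9]`, where B8 and N9 each bear two hydrogens and both formal charges are gone.

Geometries from B3LYP-D3(BJ)/def2-SVP; on them electronic energies in the gas phase, barriers from the separated molecules. From M06-2X/def2-TZVP to ωB97M-V/def2-TZVP this step's barrier goes from 7.5 kcal/mol to 9.7 kcal/mol: by +2.2 kcal/mol. Among the 52 steps of its class computed alike the median move is +1.5 kcal/mol; between +0.8 kcal/mol and +2.1 kcal/mol lie eight of ten: this step lies over the upper end of that span. The barrier at M06-2X/def2-TZVP with the class's median added came within 0.7 kcal/mol of the barrier at ωB97M-V/def2-TZVP in eight of ten or more of these steps: allow for as much on a next step of the class. This step's own sum, 9.0 kcal/mol, misses its barrier at ωB97M-V/def2-TZVP by 0.7 kcal/mol: within the allowance; the allowance is the longer of the span's two sides, so a step beyond the span's nearer end can still lie within the allowance; without the median added the miss is 2.2 kcal/mol; this step is itself among the 52 steps counted.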